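How high is the barrier for `COC[C:5](=[O:8])[C:6](C)(C)[B:9](OC)OC>>COC[C:5]([O:8][B:9](OC)OC)=[C:6](C)C`, and what does its transition state look like?

The first thing the forecaster pictured was a cyclic transition state around B9, C6, C5 and O8. The step drawn here, read from left to right, is a 1,3-shift of boron from carbon to oxygen in an alpha-boryl ketone.

Before any number, let us read the drawing together, as the forecaster did. On the left, B9 is bonded to C6 and carries two methoxy groups. C6 also bears two methyl groups and is joined to C5, the carbonyl carbon. C5 carries O8 and a methoxymethyl group. On the right, B9 is bonded to O8 and keeps both of its methoxy groups, and C5 and C6 share a double bond. So B9-C6 breaks and B9-O8 forms. C5-O8 drops to a single bond, and C6-C5 rises to a double bond.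

Now the reasoning from those structures. The forecaster reasoned that the two methoxy groups would donate lone-pair density into the empty boron orbital. That donation should lower the Lewis acidity of boron, and it should weaken the incipient coordination of O8 to B9. The barrier should go up on that account. The two methyl groups on C6 should help push the boron away from that carbon. The forecaster judged the methoxymethyl group on C5 to be electronically mild. The forecaster inferred a figure for the barrier from the forced, roughly in-plane arrangement of the cycle. It guessed a length for each of the two bonds, with B9-C6 stretched and B9-O8 already short. Bond making and bond breaking should be roughly balanced, and the transition state should then stand central between reactant and product.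

With those expectations in mind, we can open the calculation, and the geometry is the natural place to begin. Take the bond that has to break. The optimised reactant has B9-C6 at 1.61 Å at the reactant end of the path. Then comes the saddle point of the path, with B9-C6 at 1.84 Å at the transition state. The forecast of 2.10 Å for B9-C6 is 0.26 Å longer than the calculated value.

Stay at that same structure and turn to the bond that has to form, where the calculation has B9-O8 at 1.61 Å. The forecast of 1.75 Å for B9-O8 is 0.14 Å longer than the calculated value and counts as a hit. The optimised product has B9-O8 at 1.37 Å at the product end of the path.

Lengths tell us where the atoms are, and the electrons are the next thing to ask about. By bond order is meant the Wiberg bond order in the IAO basis, by charge the IAO charge, at B3LYP-D3(BJ)/def2-SVP. For boron, the calculation has B9 with a charge of 0.49 e at the reactant end of the path and B9 with a charge of 0.53 e at the transition state. For the carbon that boron leaves, the numbers are worth setting side by side too: C6 with a charge of -0.15 e at the reactant end of the path, then C6 with a charge of -0.11 e at the transition state. For the oxygen that receives boron, there is O8 with a charge of -0.41 e at the reactant end of the path, then O8 with a charge of -0.41 e at the transition state.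

How far have the bonds come at the saddle point? The two bonds to boron carry a bond order of 0.61 for B9-O8 and a bond order of 0.52 for B9-C6. The carbon framework beside them carries a bond order of 1.23 for C6-C5 and a bond order of 1.33 for C5-O8. Measured against the ends of the path, B9-O8 has covered 56% of the way to its product bond order, and B9-C6 has covered 42% of the way to its product bond order. The two forming and breaking bonds have made 49% of their change in bond order on average, and the calculation adds a synchronicity of 0.86 at the transition state. The path runs in one stage. The blind forecast that the transition state would be central holds: the saddle point is central.

That leaves the energies, which is where your question began. The level is ωB97M-V/def2-TZVP//B3LYP-D3(BJ)/def2-SVP in the gas phase and the energies are given in free energy (harmonic, 1 M), unless something else is named; a barrier is counted from the minimum at the reactant end of the path. For the whole shift from `COCC(=O)C(C)(C)B(OC)OC` to `COCC(OB(OC)OC)=C(C)C`, the calculation gives a reaction energy in free energy (harmonic, 1 M) between the minima at the two ends of the path at ωB97M-V/def2-TZVP//B3LYP-D3(BJ)/def2-SVP in the gas phase that comes to -23.3 kcal/mol. The number you asked for, as the calculation has it, is a barrier in free energy (harmonic, 1 M) above the minimum at the reactant end of the path at ωB97M-V/def2-TZVP//B3LYP-D3(BJ)/def2-SVP in the gas phase that comes to 20.2 kcal/mol. The blind forecast of 22.0 kcal/mol for the barrier in free energy (harmonic, 1 M) above the minimum at the reactant end of the path at ωB97M-V/def2-TZVP//B3LYP-D3(BJ)/def2-SVP in the gas phase lies 1.8 kcal/mol over the calculated value and counts as a hit.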